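`N#Cc1cccc(/[C:1](=[CH:7]/[CH:9]=[CH2:6])[CH:5]=[CH2:3])c1`

Notes on this pair. Both trienes have the same six-carbon chain, and the one thing that changes is the group on C1: a 3-cyanophenyl ring in `[CH2:6]=[CH:9]/[CH:7]=[C:1](\[CH:5]=[CH2:3])c1cccc(C#N)c1`, a trifluoroacetyl group in `[CH2:6]=[CH:9]/[CH:7]=[C:1](\[CH:5]=[CH2:3])C(=O)C(F)(F)F`. The group sits right on C1, an atom that makes no new bond and loses none. C5 and C7 are the neighbours of C1 in the chain. C3 and C6, the two methylene ends, lie further off, and C6-C3 forms between them. Each product holds a six-membered ring with two double bonds. Going through the labels: C1-C5 rises to a double bond, C9-C7 rises to a double bond, C7-C1 drops to a single bond, C5-C3 drops to a single bond, and C6-C9 drops to a single bond.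

The forecaster reasoned that the group would act through conjugation with the triene, the forming bond being remote from it. The forecaster pictured the trifluoroacetyl carbonyl as a very strong acceptor lying flat in the triene plane. That group should drain electron density from the triene and help the transition state. The forecaster judged the 3-cyanophenyl ring a mild acceptor that would twist somewhat out of the plane. Its help should be much weaker. The forecaster expected the trifluoroacetyl member to have the lower barrier, and it guessed a definite gap to the other member.

What follows is electronic energy at ωB97M-V/def2-TZVP on geometries from B3LYP-D3(BJ)/def2-SVP in the gas phase wherever nothing else is named, with each barrier counted from the reactant at its lowest located minimum. The ordering of the two members: the blind forecast that the trifluoroacetyl member would have the lower barrier holds: the barrier in electronic energy above the reactant at its lowest located minimum at ωB97M-V/def2-TZVP//B3LYP-D3(BJ)/def2-SVP in the gas phase for the trifluoroacetyl member, 25.6 kcal/mol, is lower than that for the 3-cyanophenyl member, 29.2 kcal/mol. The blind forecast of 2.5 kcal/mol for the gap by which the trifluoroacetyl member would lie below the other, both barriers taken in electronic energy above the reactant at its lowest located minimum at ωB97M-V/def2-TZVP//B3LYP-D3(BJ)/def2-SVP in the gas phase, came out 1.1 kcal/mol too small, which counts as a hit. Side by side, the barrier in electronic energy above the reactant at its lowest located minimum at ωB97M-V/def2-TZVP//B3LYP-D3(BJ)/def2-SVP in the gas phase of the trifluoroacetyl member lies 3.6 kcal/mol below that of the 3-cyanophenyl member.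

Now the two transition states. The bond orders are of Wiberg's kind, in the IAO basis and the charges are IAO charges, at B3LYP-D3(BJ)/def2-SVP. Start with the new bond: the two members are about the same in the share of its change in bond order that C6-C3 has made and the charge on C3, all at the transition state. For the other end of that bond the calculation has C6 with a charge of -0.27 e at the transition state of the 3-cyanophenyl member, beside C6 with a charge of -0.25 e at the transition state of the trifluoroacetyl member.

Then the end of the step, with the ring closed: the reaction energy in electronic energy between the separate, relaxed molecules of the two sides at ωB97M-V/def2-TZVP//B3LYP-D3(BJ)/def2-SVP in the gas phase for the trifluoroacetyl member, -25.7 kcal/mol, is lower than that for the 3-cyanophenyl member, -21.0 kcal/mol.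

One more look at the barriers: the barrier in electronic energy above the reactant at its lowest located minimum at B3LYP-D3(BJ)/def2-SVP in the gas phase for the trifluoroacetyl member, 22.9 kcal/mol, is lower than that for the 3-cyanophenyl member, 26.6 kcal/mol.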